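`[H]/[N:2]=[CH:9]/[CH:3](N)[C:7](C)(O)[NH2:1]`

The drawing of the reactant shows what surrounds the reacting atoms: C7 carries a methyl group, a hydroxyl group and the amino nitrogen N1, its neighbour C3 carries an amino group and one hydrogen, and C9 bears one hydrogen and is double-bonded to N2, which also bears one hydrogen: `[H]/[N:2]=[CH:9]/[CH:3](N)[C:7](C)(O)[NH2:1]>>[H]/[N:1]=[C:7](/C)O.N/[CH:3]=[CH:9]\[NH2:2]`. The steps classed with this one are steps that start from one molecule, taken from a public data set and computed anew; they share one pattern of bonds with it: a hydrogen-nitrogen bond forms, a carbon-carbon bond breaks, a hydrogen-nitrogen bond breaks, a carbon-carbon single bond becomes a double bond, a carbon-nitrogen single bond becomes a double bond and a carbon-nitrogen double bond becomes a single bond. The sorting looks at the changing bonds and at which of them share an atom, at nothing beyond in the molecule; the members hold up to 10 non-hydrogen atoms.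

The reactant is a single neutral open-chain molecule, in which C3 links the imine end at C9 to C7, a carbon with no hydrogen of its own. N1 starts with two hydrogens, and H1 is one of them. The N1-H1 bond breaks and the N2-H1 bond forms, carrying that hydrogen from the amino nitrogen on C7 to the imine nitrogen. The C7-C3 bond breaks, and the one molecule becomes two neutral ones. C7-N1 rises to a double bond, C9-C3 rises to a double bond, and N2-C9 drops to a single bond. At the saddle point, N1, H1, N2, C9, C3 and C7 form a ring of six atoms. In the products, N1 bears a single hydrogen, N2 bears two, and each carbon of the new alkene carries an amino group.

Electronic energies in the gas phase, barriers from the minimum at the reactant end of the path; both levels on geometries from B3LYP-D3(BJ)/def2-SVP. From M06-2X/def2-TZVP to ωB97M-V/def2-TZVP this step's barrier goes from 31.7 kcal/mol to 33.6 kcal/mol: by +1.9 kcal/mol. In its class, 46 steps computed alike, the same change comes to +1.7 kcal/mol in the median and to between +1.1 kcal/mol and +2.3 kcal/mol in eight of ten: this step lies inside that span. What carries over to a next step computed alike is the barrier at M06-2X/def2-TZVP plus the class's median, with an allowance of 0.6 kcal/mol, as an estimate of the barrier at ωB97M-V/def2-TZVP: it held in eight of ten or more of these steps. Taken as it is, this step's barrier at M06-2X/def2-TZVP misses the one at ωB97M-V/def2-TZVP by 1.9 kcal/mol; the class's median added gives a sum of 33.4 kcal/mol, 0.2 kcal/mol away: within the allowance. The 46 steps counted include this step.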